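Start at the reactant end of the path, where every bond is still as drawn: `CS[C:6](=[S:7])[O:2][CH2:9][CH:4]1CCCC1>>CS[C:6]([SH:7])=[O:2].C1CC[C:4](=[CH2:9])C1`. As drawn, from left to right, this step is a Chugaev elimination.

Note to self: get the atoms straight in the reactant. It is one neutral molecule. C6 is the central carbon of the sulfur-rich end, and it has three neighbours: a sulfur bearing a methyl group, the doubly bonded S7, and O2. S7 is terminal and bears nothing else. O2 is the bridge, bonded to C6 on one side and to C9 on the other. C9 is a methylene carbon with two hydrogens, and its remaining neighbour is C4. C4 belongs to a saturated five-membered ring of carbons. It carries H4, C9 and two ring methylene groups, and H4 is its one hydrogen. So the hydrogen that moves sits on the ring carbon right next to the methylene carbon holding the oxygen.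

Now the bookkeeping. One bond forms: H4-S7. Two bonds break: H4-C4 and C9-O2. Beside these, C4-C9 rises to a double bond, O2-C6 rises to a double bond, and C6-S7 drops to a single bond. Going round the loop, the reacting atoms at the saddle point form a ring of six atoms: H4, S7, C6, O2, C9, C4, and back to H4. The methyl group and the four other ring carbons stay as drawn.

One molecule goes in, two come out. The first product is `CS[C:6](=[O:2])[SH:7]`. In it, C6 carries the methyl-bearing sulfur, a double bond to O2 and a single bond to S7, and S7 now carries the former H4, so the sulfur end has become a thiol group. The second product is `[CH2:9]=[C:4]1CCCC1`. Its five-membered ring is intact, and C4 has lost its hydrogen and carries C9 as a methylene end outside the ring, joined by a double bond.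

Those are the two ends of the path. Where between them does the saddle point lie, and where does that put this step among its like?

Energies are electronic, at B3LYP-D3(BJ)/def2-SVP in the gas phase, counted from the minimum at the reactant end of the path; how far a bond has come means the share made of its change in Wiberg bond order between the path's two ends. This step's barrier is 37.6 kcal/mol and its reaction energy +4.2 kcal/mol. The saddle point in numbers: H4-S7 1.82 Å (bond order 0.30), H4-C4 1.22 Å (bond order 0.58) and C9-O2 2.03 Å (bond order 0.35). On the mean the three forming and breaking bonds have come 43% of their way at the saddle point; the 42 steps of its class computed alike show a median of 45%, eight of ten between 40% and 50%: this step lies inside that span. Cut in two at their median reaction energy, +2.6 kcal/mol, these steps part so: the half with the lower reaction energies has its saddle points at a median of 41%, the other half at 48%: in this class the bonds have come less far at the saddle points of the steps with the lower reaction energies; this step is of the half with the higher reaction energies. Taken class by class, 87 classes computed alike: the classes' saddle points lie at a median of 27% in the third with the most downhill median reaction energies (-107.9 kcal/mol to -31.5 kcal/mol), 39% in the middle third, 51% in the third at the uphill end (-9.5 kcal/mol to +39.7 kcal/mol); this step's class, at +2.6 kcal/mol, belongs to the last third; for related steps textbooks know this direction, the more downhill the earlier the saddle point, as the Hammond postulate.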